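Start with what the forecaster could see. It had the structures and the reaction as drawn, `CC(=O)[N-:7][N+:6](C)=[CH2:1].c1coc([C:5]#[CH:2])n1>>CC(=O)[N:7]1[N:6](C)[CH2:1][C:5](c2ncco2)=[CH:2]1`, along with the bonds that change, the level of theory and the medium. It had nothing from the calculation itself: no energy, no length, no computed figure of any kind.

As drawn, from left to right, this step is a 1,3-dipolar cycloaddition of an azomethine imine to an alkyne.

Partner A is `[CH2:1]=[N+:6](C)[N-:7]C(C)=O`, which bears C1, N6 and N7, and partner B is `[CH:2]#[C:5]c1ncco1`, which bears C2 and C5.

What can you read off the drawing? C1 is the methylene end of partner A, and N7 is the nitrogen that carries the acetyl group. C5 is the alkyne carbon that carries the oxazole ring, and C2 is the terminal alkyne carbon. C1-C5 and N7-C2 are the two new bonds. The product as drawn holds a five-membered ring with two adjacent nitrogens.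

Now think along with the forecaster. What would it make of the acetyl group? The forecaster reasoned that this group would pull electron density away from N7, and so mistook C1 for the more nucleophilic end, which in an azomethine imine is the terminal nitrogen, here N7. The forecaster thought the oxazole ring should help C5 tolerate partial negative charge in the forming bond. It therefore expected C1-C5 to be clearly the more advanced bond at the transition state, with N7-C2 lagging and the nitrogen only beginning to engage C2.

How high should the climb be? The forecaster argued that trading two pi bonds for two sigma bonds and a ring should make the step strongly exothermic. It judged that the acetyl group would deactivate the dipole only moderately, and it reasoned from that to a figure for the barrier. The forecaster concluded that a strongly exothermic step with both forming bonds still long should have an early transition state.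

Now you can open the calculation. Unless something else is named, an energy here is an electronic energy at ωB97M-V/def2-TZVP on geometries from B3LYP-D3(BJ)/def2-SVP in the gas phase and a barrier is counted from the separated molecules. What separates the two ends of the path? The calculation gives a reaction energy of -70.5 kcal/mol at ωB97M-V/def2-TZVP//B3LYP-D3(BJ)/def2-SVP in the gas phase, in electronic energy, between the separate, relaxed molecules of the two sides.

What does it cost to distort the partners, and what comes back when they meet? The 10.5 kcal/mol of electronic energy to distort partner A, the 7.8 kcal/mol of electronic energy to distort partner B and the electronic interaction energy of -15.8 kcal/mol between them add up to the barrier of 2.5 kcal/mol in electronic energy above the separated molecules at B3LYP-D3(BJ)/def2-SVP in the gas phase.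

Now the climb itself: the computed figure is a 7.4 kcal/mol barrier at ωB97M-V/def2-TZVP//B3LYP-D3(BJ)/def2-SVP in the gas phase, in electronic energy, above the separated molecules. The blind forecast of 13.0 kcal/mol for the barrier in electronic energy above the separated molecules at ωB97M-V/def2-TZVP//B3LYP-D3(BJ)/def2-SVP in the gas phase proved 5.6 kcal/mol too high.

Go next to the saddle point. It has a single imaginary frequency of 269i cm-1. Of the stretching of the two forming bonds in the imaginary mode, C1-C5 makes up 69%.

What of the new bonds themselves? The optimised structure has C1-C5 at 2.36 Å at the transition state. The forecast of 2.15 Å for C1-C5 proved 0.21 Å too short.

In the same structure you then find N7-C2 at 2.23 Å. The forecast of 2.45 Å for N7-C2 proved 0.22 Å too long.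

Follow the path to its product end and you reach C1-C5 at 1.51 Å at the product end of the path and N7-C2 at 1.39 Å.

Which way does charge go between the partners? Begin with the frontier orbitals: the gap from the HOMO of partner B to the LUMO of partner A at B3LYP-D3(BJ)/def2-SVP, 5.0 eV, is larger than the gap from the HOMO of partner A to the LUMO of partner B at B3LYP-D3(BJ)/def2-SVP, 4.7 eV. By bond order is meant the Wiberg bond order in the IAO basis, by charge the IAO charge, at B3LYP-D3(BJ)/def2-SVP. Partner A has given up 0.11 e of charge at the transition state, and partner B has taken up 0.11 e of charge at the transition state.

How far have the bonds come at the top of the climb? The calculation shows a C1-C5 bond order of 0.23 at the transition state and an N7-C2 bond order of 0.27. On these bond orders and the lengths above, the forecast that C1-C5 would be clearly the more advanced bond does not hold. Inside the partners you find a C1-N6 bond order of 1.49 and a C5-C2 bond order of 2.47. The two forming bonds have made 23% of their change in bond order on average.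

Where on the path does that put the saddle point? The blind forecast that the transition state would be early holds: the transition state is early.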